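Question: for the methyl shift `C[CH-:2][N+:5](C)(C)[CH3:3]>>C[CH:2]([CH3:3])[N:5](C)C`, how high is the barrier above the reactant, and how long are C2-C3 and C3-N5 at the transition state? The RGD1 data set gives the saddle point and the energies: electronic energies at B3LYP-D3/TZVP in the gas phase, each side as the set optimised it. Ours, on the set's geometries, are the bond orders (Wiberg, IAO basis) and the IAO charges, at B3LYP-D3(BJ)/def2-SVP. The set assigned the saddle point to this reaction with a trained classifier, and it reports no path followed from it at a DFT level.

Read the structures as drawn. In the reactant `C[CH-:2][N+:5](C)(C)[CH3:3]` the carbon C2 bears a formal negative charge and sits next to N5, which bears a formal positive charge and four carbon substituents, among them the methyl carbon C3. In the product `C[CH:2]([CH3:3])[N:5](C)C` both formal charges are gone, and C3 is attached to C2. Two bonds change: C2-C3 forms, and C3-N5 breaks. C2, C3 and N5 are the reacting atoms, and at the saddle point they make a ring of three atoms.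

What would one say about height and geometry from the structures alone? The forecaster reasoned that a shift of a saturated carbon in such a triangle is electronically unfavourable, so that the methyl group should hang between N5 and C2 with a strongly stretched bond to nitrogen. The forecaster thought that the ylide has no stabilising group and should therefore lie high in energy. From this it expected an early saddle point, with the forming bond the longer of the two. The forecaster argued that the methyl substituent on C2 would help the barrier a little.

For the energies, the computed step has a reaction energy of -66.6 kcal/mol. The climb comes out as a barrier above the reactant that comes to 46.3 kcal/mol. The way back shows a reverse barrier of 112.9 kcal/mol above the product. On the height: the blind forecast of 24.0 kcal/mol for the barrier came out 22.3 kcal/mol too low.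

The optimised saddle point shows C2-C3 at 2.09 Å and C3-N5 at 1.87 Å at the transition state. On how much each has changed there: C2-C3 has made 46% of its change in bond order, and C3-N5 has made 51% of its change in bond order. The forecast of 2.45 Å for C2-C3 came out 0.36 Å too long. For the bond to nitrogen, the forecast of 2.15 Å for C3-N5 came out 0.28 Å too long.

The answer: a barrier of 46.3 kcal/mol above the reactant at B3LYP-D3/TZVP; C2-C3 at 2.09 Å and C3-N5 at 1.87 Å at the transition state.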